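The forecaster thought first of a cyclic group transfer in which a saturated methyl carbon changes partners. The drawn structures set the frame for that thought. The reactants are formaldehyde, `[O:2]=[CH2:8]`, and the amino ether `CO[C:1](C)([NH2:4])[CH3:7]`, and the products are `[H]/[N:4]=[C:1](\C)OC` and ethanol, `[OH:2][CH2:8][CH3:7]`. C1 carries a methoxy group, two methyl groups and the amino nitrogen N4. Between the reactants and the products C7-C1 breaks and C8-C7 forms, which places the methyl carbon C7 on the carbon of formaldehyde. In the same comparison H4-N4 breaks and O2-H4 forms. C1-N4 rises to a double bond, and C8-O2 drops to a single bond. The reacting atoms N4, C1, C7, C8, O2 and H4 form a ring of six atoms at the transition state.

The forecaster reasoned that a methyl group handed from one carbon to another would have to be five-coordinate and close to planar at the transition state. It reasoned that this should cost much more than the transfer of a hydrogen or an allyl group, so that the barrier should be high. Some relief was expected from the methoxy oxygen and the nitrogen lone pair, which should stabilise positive charge growing on C1. Formaldehyde was thought to be a good electrophile, which should also help. For the geometry the forecaster expected C7-C1 to be strongly stretched. The proton was expected to sit mostly on N4 while leaning toward O2. The forecaster argued that O2 would become basic only once C8 had taken up the methyl group, and that the bond from N4 to H4 would turn acidic only as iminium character grew. The forecaster judged the methyl transfer to be about in the middle and the proton transfer less advanced, and it concluded that the transition state would be central.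

The saddle point and the energies are the RGD1 data set's: electronic energies at B3LYP-D3/TZVP in the gas phase, each side as the set optimised it, each molecule on its own. The set assigned the saddle point to this reaction with a trained classifier and reports no path followed from it at a DFT level. Bond orders (Wiberg, IAO basis) and IAO charges are ours, at B3LYP-D3(BJ)/def2-SVP on the set's geometries.

The carbon skeleton comes first. The optimised saddle point has a C7-C1 distance of 2.45 Å at the transition state. For this breaking bond, the forecast of 2.20 Å for C7-C1 came out 0.25 Å too short. On the other side of the methyl carbon the structure shows a C8-C7 distance of 2.37 Å. The bond orders of the two carbon contacts are a bond order of 0.32 for C7-C1 and a bond order of 0.36 for C8-C7.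

The proton comes next. The calculation places it with an H4-N4 distance of 1.04 Å and an O2-H4 distance of 1.62 Å. The forecast of 1.50 Å for O2-H4 came out 0.12 Å too short, which counts as a hit. The bond orders around H4 are a bond order of 0.76 for H4-N4 and a bond order of 0.13 for O2-H4. The two bonds that only change their order show a bond order of 1.34 for C1-N4 and a bond order of 1.60 for C8-O2.

How far has each bond come? For the carbon pair, C7-C1 has made 68% of its change in bond order, and C8-C7 has made 35% of its change in bond order. For the pair around H4, H4-N4 has made 17% of its change in bond order, and O2-H4 has made 15% of its change in bond order. Over the whole ring, the four forming and breaking bonds have made 34% of their change in bond order on average. On the position of the saddle point between the two sides: the blind forecast that the transition state would be central does not hold: the transition state is early.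

The energies remain. The products stand at a reaction energy of -8.1 kcal/mol. The back reaction faces a 63.0 kcal/mol reverse barrier above the separate products. In the forward direction the computed energies give a barrier above the separate reactants that comes to 54.9 kcal/mol. As to its height, the blind forecast of 65.0 kcal/mol for the barrier came out 10.1 kcal/mol too high.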